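In `C[C:8](C)=[N+:6]=[N-:7].C[C:3](C)=[N:1]C(F)(F)F>>C[C:8]1(C)[N:6]=[N:7][N:1](C(F)(F)F)[C:3]1(C)C`, two methyl groups sit on C8 of the diazo compound and two more on C3 of the imine. Neither C8 nor C3 bears a hydrogen. N1, the nitrogen of the imine, carries a trifluoromethyl group, and N7, the end nitrogen of the diazo compound, carries no group at all. The step drawn here, read from left to right, is a 1,3-dipolar cycloaddition of a diazo compound to an imine.

On the left side stand two molecules. In the diazo compound, C8 is doubly bonded to N6, which has a formal positive charge, and N7 has a formal negative charge. In the imine, the double bond lies between C3 and N1. On the right side stands one molecule with no formal charges, built on a five-membered ring that runs through C8, N6, N7, N1 and C3. Two bonds are new: C8-C3 forms between the two carbons that bear the methyl groups, and N7-N1 forms between the end nitrogen and the imine nitrogen. No pair of bonded atoms comes apart. C8-N6 drops to a single bond, and C3-N1 drops to a single bond. The trifluoromethyl group ends up on a ring nitrogen, N1, which has N7 and C3 as its ring neighbours.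

Both levels are run on one set of geometries, from B3LYP-D3(BJ)/def2-SVP; all energies are electronic energies in the gas phase; a reaction energy is the difference between the separate, relaxed molecules of the two sides. For this step the calculation gives a reaction energy of -11.9 kcal/mol at B3LYP/def2-SVP and of -22.2 kcal/mol at B3LYP-D3(BJ)/def2-SVP: the reaction energy shifts by -10.3 kcal/mol. Over 69 counted steps of this class, shifts run from -9.3 kcal/mol to -6.0 kcal/mol in eight cases of ten, with a median of -7.8 kcal/mol; this step, one of those counted, lies under that span. Given a further step of the class, take 7.8 kcal/mol off the value at B3LYP/def2-SVP, and the result estimates that step's reaction energy at B3LYP-D3(BJ)/def2-SVP, usually to within 1.8 kcal/mol, as far as that span reaches from the median; the margin is on the shift between the two levels alone, not on how accurate either level is. For this step the rule yields -11.9 kcal/mol less 7.8 kcal/mol, that is -19.7 kcal/mol, where B3LYP-D3(BJ)/def2-SVP gives -22.2 kcal/mol; the two values lie 2.5 kcal/mol apart, outside the margin; if the 7.8 kcal/mol is left out, the gap comes to 10.3 kcal/mol.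

How often such an estimate holds was counted on some computed cases of the class; for further cases it may hold less often.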